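`O=S(=O)(c1ccccc1)[CH:2]=[N+:3]=[N-:4].N#CC[C:8]#[CH:5]>>N#CC[C:8]1=[CH:5][N:4]=[N:3][C@H:2]1S(=O)(=O)c1ccccc1`

`O=S(=O)(c1ccccc1)[CH:2]=[N+:3]=[N-:4].FC(F)[C:8]#[CH:5]>>O=S(=O)(c1ccccc1)[C@@H:2]1[N:3]=[N:4][CH:5]=[C:8]1C(F)F`

The two reactions drawn here belong to one class: read from left to right, each is a 1,3-dipolar cycloaddition of a diazo compound to an alkyne.

The single change between the two structures lies on C8 of the alkyne: the cyanomethyl member carries a cyanomethyl group there, the difluoromethyl member a difluoromethyl group. In the cyanomethyl member, a methylene carbon stands on C8 and bears the cyano group; in the difluoromethyl member, the carbon on C8 bears two fluorine atoms and one hydrogen. Everything else in the drawings is shared. The diazo compound is the same in both members: C2 carries one hydrogen and a phenylsulfonyl group and is doubly bonded to N3, N3 has a formal positive charge and is doubly bonded to N4, and N4 has a formal negative charge. In each alkyne, C8 is triply bonded to C5, which carries the terminal hydrogen. Two bonds form: C2-C8 and N4-C5. Neither member breaks a bond as drawn. C2-N3 drops to a single bond, and C8-C5 goes from a triple to a double bond. The varied group is attached directly to C8, an atom that gains a bond. Each product is a five-membered ring of C2, N3, N4, C5 and C8, with one double bond between N3 and N4 and another between C5 and C8. In that ring, C2 bears its hydrogen and the phenylsulfonyl group, C8 bears the varied group, and no formal charges remain.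

All barriers here come from one level, B3LYP-D3(BJ)/def2-SVP, in the gas phase; the geometries come from B3LYP-D3(BJ)/def2-SVP for both kinds of energy, the harmonic frequencies from the same level; two barriers that lie 1.0 kcal/mol or less apart count as too close to call; for either member a barrier is the height above the separated molecules; 298.15 K and 1 atm, ideal gas, are the conditions of the free energies; two freely moving molecules have become one body at the saddle point, which trades translation and rotation for vibration, and the free energy counts this trade where the electronic energy does not.

The barriers in electronic energy are 9.0 kcal/mol for the cyanomethyl member and 8.0 kcal/mol for the difluoromethyl member: 1.0 kcal/mol apart, and so too close to call.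

The cyanomethyl member comes to a barrier of 23.6 kcal/mol in free energy, the difluoromethyl member to one of 21.8 kcal/mol: the difluoromethyl member has the lower barrier, by 1.8 kcal/mol.

With the change of the kind of energy the cyanomethyl member's barrier moves by +14.6 kcal/mol and the difluoromethyl member's by +13.8 kcal/mol; the gap, the difluoromethyl member's barrier less the cyanomethyl member's, goes from -1.0 kcal/mol to -1.8 kcal/mol: a move of 0.8 kcal/mol.

For the 407 pairs counted in this class, which 380 reactions make up, a gap moves by 0.6 kcal/mol in the median where a barrier moves by 12.9 kcal/mol (sizes alone), and by 1.1 kcal/mol or less in eight pairs of ten; 282 of the pairs have a gap that is called in electronic energy: in free energy the order is kept in 237 of these, turned round in 1 and too close to call in 44; this pair is among those counted.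

For a further pair of this class, the gap in free energy is estimated as the gap in electronic energy, plus or minus 1.1 kcal/mol in eight cases of ten; the barriers themselves move at least twice as far: 12.9 kcal/mol in the median against 0.6 kcal/mol; these numbers are on the change of the kind of energy alone, not on how true the harmonic treatment is.

Worked on this pair: a move of 0.8 kcal/mol, within the allowance of 1.1 kcal/mol; too close to call in electronic energy, the pair's order is called in free energy: the difluoromethyl member has the lower barrier.

How often such an estimate holds was counted on some computed cases of the class; for further cases it may hold less often.

Outside that comparison, on the same geometries, the more reliable ωB97M-V/def2-TZVP gives electronic barriers of 16.2 kcal/mol for the cyanomethyl member and 14.5 kcal/mol for the difluoromethyl member.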